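What barrier and what kind of transition state belong to the step `C[O:4][CH:5](C)/[N:3]=[C:7](\N)O>>C[O:4][C:7](N)(O)/[N:3]=[CH:5]/C`?

The forecaster could see only the two structures, the bonds that change, the level and the medium; it could see no number of the calculation. The structures can be read directly. In the reactant O4 carries a methyl group and sits on C5, which also bears a methyl group and a hydrogen and is joined to N3. N3 is double-bonded to C7, and C7 also carries an amino group and a hydroxy group. In the product O4 sits on C7, which now bears the amino group, the hydroxy group, O4 and N3 on single bonds, while C5 keeps its hydrogen and its methyl group. So C7-O4 forms and C5-O4 breaks; C7-N3 drops to a single bond and C5-N3 rises to a double bond.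

The forecaster reasoned that a shift of this kind across one double bond would be orbitally awkward. The forecaster pictured a strongly polarized transition state with a methoxide fragment held over a cation centred on N3. The forecaster thought that the amino and hydroxy groups on C7 should help to carry the positive charge. It argued that the four-membered arrangement and the separated charges should both cost energy. The forecaster reasoned that the conjugation between the amino group and C7-N3 would be gone in the product, so the step should run uphill. The forecaster concluded that the transition state should lie late. It expected C5-O4 to be stretched slightly beyond C7-O4 at that point.

Turning to the calculation, the level is ωB97M-V/def2-TZVP//B3LYP-D3(BJ)/def2-SVP in the gas phase and the energies are given in electronic energy, unless something else is named; a barrier is counted from the minimum at the reactant end of the path. The step carries a reaction energy in electronic energy between the minima at the two ends of the path at ωB97M-V/def2-TZVP//B3LYP-D3(BJ)/def2-SVP in the gas phase that comes to 4.2 kcal/mol. The calculation gives a 56.9 kcal/mol barrier in electronic energy above the minimum at the reactant end of the path at ωB97M-V/def2-TZVP//B3LYP-D3(BJ)/def2-SVP in the gas phase. The blind forecast of 40.0 kcal/mol for the barrier in electronic energy above the minimum at the reactant end of the path at ωB97M-V/def2-TZVP//B3LYP-D3(BJ)/def2-SVP in the gas phase came out 16.9 kcal/mol too low.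

At the transition state the reacting atoms C5, O4, C7 and N3 form a ring of four atoms. Along the path the bonds change in one stage. On the oxygen's old bond the optimised structures show C5-O4 at 1.45 Å at the reactant end of the path and C5-O4 at 2.09 Å at the transition state. The forecast of 2.05 Å for C5-O4 came out 0.04 Å too short, which counts as a hit. For the oxygen's new bond the path ends with C7-O4 at 1.42 Å at the product end of the path, and the saddle point has C7-O4 at 2.10 Å at the transition state. The forecast of 1.95 Å for C7-O4 came out 0.15 Å too short, which counts as a hit.

What remains is the electronic look of the saddle point. Here by bond order is meant the Wiberg bond order in the IAO basis, by charge the IAO charge, at B3LYP-D3(BJ)/def2-SVP. Turning to the atoms, O4 has a charge of -0.41 e on O4 at the reactant end of the path and a charge of -0.58 e on O4 at the transition state. C7 has a charge of 0.44 e on C7 at the reactant end of the path and a charge of 0.55 e on C7 at the transition state. C5 has a charge of 0.19 e on C5 at the reactant end of the path and a charge of 0.17 e on C5 at the transition state. The ring bonds to oxygen have a C7-O4 bond order of 0.29 and a C5-O4 bond order of 0.35. Those to N3 have a C7-N3 bond order of 1.23 and a C5-N3 bond order of 1.48. As for progress, C7-O4 has covered 30% of the way to its product bond order, and C5-O4 has covered 62% of the way to its product bond order. The two forming and breaking bonds have made 46% of their change in bond order on average. The blind forecast that the transition state would be late does not hold: the transition state is central.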